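Notes to self on what "the barrier" means for this carbene addition. Start from the drawing. The carbene `[F:8][C:1][F:5]` has a divalent carbon C1 that carries the two fluorines F5 and F8. The alkyne `CC[C:6]#[C:3]C(=O)OC` has an ethyl group on C6 and a methyl ester group on C3. In the product `CC[C:6]1=[C:3](C(=O)OC)[C:1]1([F:8])[F:5]` C1 bridges both alkyne carbons: C1-C6 forms, C1-C3 forms, and a three-membered ring closes.

The forecaster reasoned that fluorine lone pairs feeding the empty orbital on the carbene carbon would stabilise it and make it reluctant. It reasoned that the ester would drain the alkyne, and that the ethyl group would compensate only slightly. For the reaction energy the forecaster argued that ring tension in the product and the lost carbene stabilisation would eat into the gain from two new bonds.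

Convention before any number: barriers are counted from the separated molecules; unless something else is named they are given in electronic energy, in the gas phase, at ωB97M-V/def2-TZVP//B3LYP-D3(BJ)/def2-SVP. With that fixed, the saddle point sits at a barrier of 9.7 kcal/mol in electronic energy above the separated molecules at ωB97M-V/def2-TZVP//B3LYP-D3(BJ)/def2-SVP in the gas phase. On the height, the blind forecast of 16.0 kcal/mol for the barrier in electronic energy above the separated molecules at ωB97M-V/def2-TZVP//B3LYP-D3(BJ)/def2-SVP in the gas phase came out 6.3 kcal/mol too high. The overall step has a reaction energy in electronic energy between the separate, relaxed molecules of the two sides at ωB97M-V/def2-TZVP//B3LYP-D3(BJ)/def2-SVP in the gas phase that comes to -51.2 kcal/mol. The blind forecast of -38.0 kcal/mol for the reaction energy in electronic energy between the separate, relaxed molecules of the two sides at ωB97M-V/def2-TZVP//B3LYP-D3(BJ)/def2-SVP in the gas phase came out 13.2 kcal/mol too high.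

Now walk through the kinds of energy. Zero-point energy is the vibrational energy that a molecule keeps even in its lowest vibrational state. Adding it, going from electronic energy to electronic energy with zero-point energy at B3LYP-D3(BJ)/def2-SVP in the gas phase moves the barrier, counted from the separated molecules, by 0.9 kcal/mol, which counts as about the same. Then the thermal terms: going from electronic energy to enthalpy at B3LYP-D3(BJ)/def2-SVP in the gas phase moves the barrier, counted from the separated molecules, by 0.5 kcal/mol, which counts as about the same. After that comes the harmonic treatment: going from electronic energy to free energy (harmonic, 1 atm) at B3LYP-D3(BJ)/def2-SVP in the gas phase raises the barrier, counted from the separated molecules, by 12.5 kcal/mol. With the low modes handled differently, going from electronic energy to free energy (low modes after Grimme, 1 atm) at B3LYP-D3(BJ)/def2-SVP in the gas phase raises the barrier, counted from the separated molecules, by 13.1 kcal/mol. Changing the standard state of the harmonic value leaves a barrier of 20.3 kcal/mol in free energy (harmonic, 1 M) above the separated molecules at ωB97M-V/def2-TZVP//B3LYP-D3(BJ)/def2-SVP in the gas phase.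

Last, the starting point of the count. The two partners form a complex, and from there the same saddle point means a barrier of 12.8 kcal/mol in electronic energy above the complex of the two partners at ωB97M-V/def2-TZVP//B3LYP-D3(BJ)/def2-SVP in the gas phase. In free energy from this zero I get a barrier of 15.4 kcal/mol in free energy (harmonic, 1 M) above the complex of the two partners at ωB97M-V/def2-TZVP//B3LYP-D3(BJ)/def2-SVP in the gas phase. For the distance between the two zeros at the geometry level, counted from the complex of the two partners the barrier in electronic energy at B3LYP-D3(BJ)/def2-SVP in the gas phase is 4.9 kcal/mol higher than counted from the separated molecules. Keep basis-set superposition in mind: with a double-zeta basis, partners that sit close use each other's basis functions, so the complex and the saddle point both come out a few kcal/mol too low relative to the separated molecules.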